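The forecaster thought first of a ring opening joined to the shift of a group. What the drawn structures show is this. The reactant `C[C:1]1(C)[C@:4](C)([C:6](=O)O)[CH2:7]1` is a three-membered ring of C1, C4 and C7. C1 carries two methyl groups, C4 carries a methyl group and the carboxyl carbon C6, and C7 is a methylene group. In the product `C[C:1](C)=[C:4](C)[CH2:7][C:6](=O)O` the ring is gone. C7-C1 breaks, C6-C4 breaks, C7-C6 forms, and C4-C1 rises to a double bond. The four reacting atoms C1, C4, C6 and C7 make up a four-membered ring at the saddle point.

The forecaster reasoned that three things would have to happen at one saddle point: a stretched ring bond, a carboxyl carbon bridging between its old and its new neighbour, and a contracting bond between the two substituted ring carbons. It reasoned that the two methyl groups on C1 should stabilise whatever deficiency or radical character arises there as the ring bond stretches. The forecaster judged the carboxyl group to be a reluctant migrating group, one that could bridge two centres but would do so unwillingly. It expected the opening of the small ring to help, but it also expected extensive reorganisation of the bonds. The forecaster concluded that the barrier should lie in the range of thermal rearrangements of such rings, somewhat reduced by the methyl groups. For the geometry, the forecaster pictured a strongly stretched ring bond, and it pictured the new bond to the carboxyl carbon as stretched as well, with that carbon suspended between two centres. It expected a transition state that would be central, reasoning that the release of energy would be offset by the bond breaking needed before the migrating group could attach.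

Now the geometry of the saddle point. The calculation gives C7-C1 at 2.13 Å and C6-C4 at 1.61 Å and C7-C6 at 1.55 Å at the transition state. On the two bonds of the carboxyl carbon: C7-C6 at the transition state, 1.55 Å, is shorter than C6-C4, 1.61 Å. For what follows, by bond order is meant the Wiberg bond order in the IAO basis, by charge the IAO charge, at B3LYP-D3(BJ)/def2-SVP on the data set's geometries. The calculation assigns the ring bond a C7-C1 bond order of 0.38 at the transition state, and the bond between the two substituted carbons shows a C4-C1 bond order of 1.31. On the share of change of each bond: C7-C6 stands at 85% of its change in bond order, and C6-C4 stands at 24% of its change in bond order. For the ring bond, C7-C1 stands at 61% of its change in bond order. On the average, the three forming and breaking bonds have made 56% of their change in bond order on average. The charges found by the calculation include C6 with a charge of 0.46 e and C1 with a charge of 0.19 e.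

The question of height remains, and a convention is needed for it: barriers are counted from the reactant as the data set optimised it on its own; unless something else is named they are given in electronic energy, in the gas phase, at B3LYP-D3/TZVP. The RGD1 data set gives the energies, at B3LYP-D3/TZVP; ours, on the set's geometries, are the bond orders and charges, at B3LYP-D3(BJ)/def2-SVP; the set assigned the saddle point to this reaction with a trained classifier, and it reports no path followed from it at a DFT level. The data set lists this step in the opposite direction: the side told here as the reactant is the one that it lists as the product, and the barrier told here is counted from the data set's own energies of the saddle point and of that side. For the step as told here, the calculation gives a 78.7 kcal/mol barrier in electronic energy at B3LYP-D3/TZVP in the gas phase (above the reactant as the data set optimised it on its own). Between the two sides it gives a reaction energy of -6.0 kcal/mol in electronic energy at B3LYP-D3/TZVP in the gas phase (between the molecules of the two sides, each as the data set optimised it on its own). The way back has a reverse barrier in electronic energy at B3LYP-D3/TZVP in the gas phase (above the product as the data set optimised it on its own) that comes to 84.6 kcal/mol.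

The verdicts can be taken item by item. On the breaking ring bond: the blind forecast of 2.20 Å for C7-C1 at the transition state was 0.07 Å too long, which counts as a hit. On the new bond to the carboxyl carbon: the forecast of 2.05 Å for C7-C6 was 0.50 Å too long. On the position of the saddle point: the blind forecast that the transition state would be central holds: this is a central transition state. On the height: the blind forecast of 55.0 kcal/mol for the barrier in electronic energy at B3LYP-D3/TZVP in the gas phase (above the reactant as the data set optimised it on its own) was 23.7 kcal/mol too low.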